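Let me read the ring before anything else. The reactant is `C#C[C@H]1[NH:1][C@H:7]1C#N`, a three-membered ring of one nitrogen and two carbons. N1 is the ring nitrogen and carries one hydrogen. C7 is the ring carbon next to it. C7 carries a cyano group and the hydrogen H7. The other ring carbon carries an ethynyl group and takes no part in the change.

Now the product, `C#C[C@H]1[NH2+:1][C-:7]1C#N`. N1 holds two hydrogens and a positive formal charge. C7 has no hydrogen and a negative formal charge. Two bonds change. C7-H7 breaks. N1-H7 forms. The ring stays closed. N1, C7 and H7 make a ring of three atoms at the transition state. I write it out with labels: `C#C[C@H]1[NH:1][C@H:7]1C#N>>C#C[C@H]1[NH2+:1][C-:7]1C#N`.

What would one expect from the drawing alone? The forecaster reasoned that nothing but the hydrogen moves, so the path should run through a single transition state. The forecaster argued that the cyano group on C7 could take up the developing negative charge. It reasoned that separated charges with nothing to screen them should make the product costly. The forecaster pictured the hydrogen crossing the ring edge in a cramped three-centre arrangement, which it thought would be costly in itself. The forecaster concluded that the transition state should look like the product and so should come late. It expected C7-H7 to give way ahead of N1-H7. The forecaster thought that both costs would set the height of the barrier, and that the cyano group would keep it from going higher.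

I fix my conventions before I walk. For the energies, the level is B3LYP-D3(BJ)/def2-SVP in the gas phase and the energies are given in electronic energy, unless something else is named; a barrier is counted from the minimum at the reactant end of the path. For the bonds, the bond orders are of Wiberg's kind, in the IAO basis.

I start at the reactant end and look at where H7 stands between its two partners. 4% into the stretch of the path in which the bonds change, the electronic energy at B3LYP-D3(BJ)/def2-SVP in the gas phase stands at 41.6 kcal/mol above the minimum at the reactant end of the path; N1-H7 is 1.65 Å long (bond order 0.06), C7-H7 is 1.11 Å long (0.84).

Next I want the top of the path, and I ask how high it is. The calculation gives a 63.4 kcal/mol barrier in electronic energy above the minimum at the reactant end of the path at B3LYP-D3(BJ)/def2-SVP in the gas phase. Beside it the calculation gives a 64.1 kcal/mol barrier in electronic energy above the minimum at the reactant end of the path at ωB97M-V/def2-TZVP//B3LYP-D3(BJ)/def2-SVP in the gas phase. On the height, the blind forecast of 50.0 kcal/mol for the barrier in electronic energy above the minimum at the reactant end of the path at B3LYP-D3(BJ)/def2-SVP in the gas phase came out 13.4 kcal/mol too low.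

Where on the stretch does that top lie? The calculation says that the transition state lies at 50% of the stretch of the path in which the bonds change. On the position, the blind forecast that the transition state would be late does not hold: judged by how far the bond changes have come, the transition state is central.

Now the two bonds, each taken by its own midpoint. C7-H7 is half changed at 46% of the stretch of the path in which the bonds change. N1-H7 is half changed at 48% of that stretch. On the sequence, the blind forecast that C7-H7 would change before N1-H7 along the path stays open: the calculation does not settle it.

How many stages does the path have? On that, the forecast that the path would run in one stage holds: the path has a single stage.

I finish at the product end and look once again at H7 and its two partners. 96% into the stretch of the path in which the bonds change, the electronic energy at B3LYP-D3(BJ)/def2-SVP in the gas phase stands at 55.1 kcal/mol above the minimum at the reactant end of the path; N1-H7 is 1.02 Å long (bond order 0.82), C7-H7 is 1.81 Å long (0.06).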